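What did the forecaster have? It had the structures, the bonds that change, the level and the medium. It had no number of the calculation. I stand in the same place for a moment.

Here is the step: `C[Si:7](C)(C)[N:1](c1ccc(Br)cc1)[CH:3]=[O:5]>>C[Si:7](C)(C)[O:5]/[CH:3]=[N:1]/c1ccc(Br)cc1`. The step drawn here, read from left to right, is a 1,3-shift of a silyl group from nitrogen to oxygen.

I read the left side. Si7 carries three methyl groups and sits on N1. N1 also carries the bromophenyl ring and C3. C3 bears one hydrogen and a double bond to O5. Now the right side. Si7 sits on O5. So Si7-O5 forms and Si7-N1 breaks. N1-C3 rises to a double bond. C3-O5 drops to a single bond.

Now the forecaster's reasoning. The forecaster pictured Si7 bridging N1 and O5 at the saddle point. It reasoned that silicon readily expands its coordination, so both partial bonds could be fairly long. It expected each of them to be stretched from its equilibrium value. It guessed a length for each.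

The forecaster reasoned that the bromophenyl group would pull density from N1 and weaken the silicon-nitrogen bond. That should lower the barrier somewhat. The forecaster judged the shift a concerted process with considerable bond reorganization. It guessed a value for the barrier from that.

The forecaster argued that the silicon-oxygen bond should be shorter and stronger than the silicon-nitrogen bond. It reasoned that imine conjugation with the aryl ring should repay part of the lost amide delocalization. It concluded that the step should be close to thermoneutral. The transition state should then sit near the middle.

Now the calculation. The path runs in one stage. The saddle point carries a single imaginary frequency of 194i cm-1. How high is it? What follows is electronic energy at ωB97X-D/def2-TZVP on geometries from B3LYP-D3(BJ)/def2-SVP in the gas phase wherever nothing else is named, with each barrier counted from the reactant at its lowest located minimum. With the saddle point and the minima on both sides kept as optimised at B3LYP-D3(BJ)/def2-SVP, the barrier in electronic energy above the reactant at its lowest located minimum in the gas phase comes to 20.1 kcal/mol at B3LYP-D3(BJ)/def2-SVP, 19.9 kcal/mol at B3LYP-D3(BJ)/def2-TZVP, 19.1 kcal/mol at M06-2X/6-31G(d), 18.2 kcal/mol at PBE0-D3(BJ)/def2-TZVP and 20.1 kcal/mol at ωB97X-D/def2-TZVP. The blind forecast of 27.0 kcal/mol for the barrier in electronic energy above the reactant at its lowest located minimum at ωB97X-D/def2-TZVP//B3LYP-D3(BJ)/def2-SVP in the gas phase lies 6.9 kcal/mol over the calculated value.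

Next I change the surroundings of the molecule. Going from the gas phase to a conductor-like polarizable continuum model of acetonitrile at B3LYP-D3(BJ)/def2-SVP, in electronic energy, moves the barrier, counted from the reactant at its lowest located minimum, by 0.8 kcal/mol, which counts as about the same. I make one more check of that kind. Going from the gas phase to a conductor-like polarizable continuum model of toluene at B3LYP-D3(BJ)/def2-SVP, in electronic energy, moves the barrier, counted from the reactant at its lowest located minimum, by 0.4 kcal/mol, which counts as about the same.

Now the geometry. I take the breaking bond, and I note Si7-N1 measuring 1.82 Å at the reactant end of the path. Next comes Si7-N1 measuring 2.09 Å at the transition state. The forecast of 2.20 Å for Si7-N1 is 0.11 Å longer than the calculated value and counts as a hit.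

Then the forming bond. I note Si7-O5 measuring 1.74 Å at the product end of the path. Next comes Si7-O5 measuring 2.04 Å at the transition state. The forecast of 2.10 Å for Si7-O5 is 0.06 Å longer than the calculated value and counts as a hit.

What about the electrons in those bonds? The bond orders are of Wiberg's kind, in the IAO basis and the charges are IAO charges, at B3LYP-D3(BJ)/def2-SVP. The two bonds to silicon stand with a bond order of 0.37 for Si7-O5 at the transition state and a bond order of 0.43 for Si7-N1. The other pair stands with a bond order of 1.49 for N1-C3 and a bond order of 1.40 for C3-O5.

The charges come next. Silicon first: I note Si7 with a charge of 1.19 e at the reactant end of the path and Si7 with a charge of 1.20 e at the transition state. For nitrogen I note N1 with a charge of -0.43 e at the reactant end of the path and N1 with a charge of -0.35 e at the transition state. For oxygen I note O5 with a charge of -0.47 e at the reactant end of the path and O5 with a charge of -0.50 e at the transition state.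

What moves in the imaginary mode? Si7-O5 makes up 68% of the stretching of the two forming and breaking bonds in the imaginary mode. Si7-N1 makes up 32% of the stretching of the two forming and breaking bonds in the imaginary mode.

How far have the two bonds come? Si7-O5 stands at 53% of its change in bond order at the transition state. Si7-N1 stands at 43% of its change in bond order. The two forming and breaking bonds have made 48% of their change in bond order on average. On the look of the transition state: the blind forecast that the transition state would be central holds: this is a central transition state.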